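Which bonds change in `C[C:1](=O)[O:8]/[C:2](C)=[N:3]/c1ccncc1>>C[C:1](=O)[N:3](c1ccncc1)[C:2](C)=[O:8]`, and what does its barrier come to?

N3-C1 has to be made and O8-C1 has to be broken, and at C2 the bonds to O8 and N3 change their order. The step drawn here, read from left to right, is a Mumm rearrangement.

Take the left-hand molecule atom by atom. C1 is a carbonyl carbon: it carries a methyl group, a doubly bonded oxygen that has no label, and O8. This is an acetyl group on O8. O8 has two neighbours, C1 and C2, and is singly bonded to each. C2 carries a second methyl group, O8, and a double bond to N3. N3 has two neighbours, C2 and a pyridine ring. That ring has six members, holds one ring nitrogen, and is attached to N3 through the ring carbon across from that nitrogen. As drawn, N3 and C1 have no bond to each other: they stand three bonds apart, along the chain C1, O8, C2, N3.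

In the product, N3-C1 is the new bond, and N3 bears C1, C2 and the pyridine ring, each by a single bond. C2-O8 rises to a double bond and C2-N3 drops to a single bond. With O8-C1 lost, O8 is bonded to C2 alone, as a carbonyl oxygen. The two methyl groups, the unlabelled oxygen on C1 and the pyridine ring are the same on both sides, and no ring forms or opens. Both molecules hold the same atoms, so the step is an isomerisation.

Gas phase, electronic energies, barriers from the reactant at its lowest located minimum; the geometries come from B3LYP-D3(BJ)/def2-SVP. This step's barrier reads 18.1 kcal/mol at B3LYP-D3(BJ)/def2-SVP and 21.1 kcal/mol at ωB97M-V/def2-TZVP, a move by +3.0 kcal/mol. Its class, 51 steps computed alike, has a median of +1.9 kcal/mol for that change, with eight of ten from +0.8 kcal/mol to +2.8 kcal/mol: this step lies over the upper end of that span. A next step of this class computed alike: its barrier at B3LYP-D3(BJ)/def2-SVP plus the class's median, give or take 1.1 kcal/mol, is what to expect at ωB97M-V/def2-TZVP: it held in eight of ten or more of these steps. This step's own sum, 20.0 kcal/mol, misses its barrier at ωB97M-V/def2-TZVP by 1.1 kcal/mol: within the allowance; that allowance is the span's longer side: a step can lie beyond the nearer end of the span and within the allowance; taken as it is, the barrier at B3LYP-D3(BJ)/def2-SVP misses that at ωB97M-V/def2-TZVP by 3.0 kcal/mol; this step is one of the 51 steps counted.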